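Which groups sit at the reacting atoms of `Cc1ccc([C:2]#[N+:5][CH-:3][C:9](C)=[CH2:6])cc1>>Cc1ccc([C:2]2=[N:5][CH:3]=[C:9](C)[CH2:6]2)cc1`? C2 carries a para-tolyl group and a triple bond to N5, which bears the positive formal charge. C3 bears the negative formal charge and one hydrogen, and it is bonded to N5. Next to C3 stands C9, which carries a methyl group and a double bond to C6, a methylene end.

As drawn, from left to right, this step is a 1,5-electrocyclisation of a C-vinyl nitrile ylide.

Which bonds change? C2 and C6 are the two ends of the open chain C2, N5, C3, C9, C6, and the new bond C2-C6 forms between them. C2-N5, triple in the reactant, is a double bond in the product. C3-C9 rises to a double bond. C9-C6 drops to a single bond.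

What is new in `C[C:9]1=[CH:3][N:5]=[C:2](c2ccc(C)cc2)[CH2:6]1`? It has a five-membered ring of C2, N5, C3, C9 and C6, and it carries no formal charge on N5 or C3. C6 is now a ring methylene bonded to C2 and C9.

Both barriers start from the reactant at its lowest located minimum; B3LYP-D3(BJ)/def2-SVP, gas phase, is the level of geometries, harmonic frequencies and energies alike; in this class one molecule passes through the saddle point.

At absolute zero the vibrations still hold energy, the zero-point energy; its change up to the saddle point corrects the electronic barrier.

This step's barrier goes from 12.8 kcal/mol in electronic energy to 12.4 kcal/mol with zero-point energy: by -0.4 kcal/mol.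

A median correction of -0.4 kcal/mol comes from 145 counted steps of the class; the range -0.6 kcal/mol to -0.2 kcal/mol covers four of five; the step told here lies inside that range.

An estimate for a further step of the class: its electronic barrier with 0.4 kcal/mol taken off, give or take 0.2 kcal/mol; at least four counted steps in five bear that out.

Here: 12.4 kcal/mol with the median correction, 12.4 kcal/mol by the calculation: 0.0 kcal/mol apart, inside the margin.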